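`C=C[C:9]#[N+:4][O-:8].N#CC[N:1]=[CH2:2]`

Look for C9-N1 and O8-C2 in this reaction, the two bonds that have to be made, and ask what has to be broken: `C=C[C:9]#[N+:4][O-:8].N#CC[N:1]=[CH2:2]>>C=C[C:9]1=[N:4][O:8][CH2:2][N:1]1CC#N`. As drawn, from left to right, this step is a 1,3-dipolar cycloaddition of a nitrile oxide to an imine. What do you have on the left? The nitrile oxide is a chain of three atoms, C9, N4 and O8, with a triple bond between C9 and N4, a formal plus charge on N4 and a formal minus charge on O8. C9 also carries a vinyl group. The imine has a methylene end, C2, double-bonded to N1, and N1 carries a cyanomethyl group. And on the right? You have one molecule, with a five-membered ring of C9, N4, O8, C2 and N1, and it bears no formal charges. Which bonds are new? C9-N1 forms between the two partners, and O8-C2 forms as the second link between them. What is gone? No pair of bonded atoms comes apart as drawn: C9-N4 is drawn double in the ring, and N1-C2 drops to a single bond. In the ring, C9 is bonded to N4, N1 and the vinyl group, N1 to C9, C2 and the cyanomethyl group, and C2 is a methylene between O8 and N1.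

Both levels are run on one set of geometries, from B3LYP-D3(BJ)/def2-SVP; each reaction energy is taken between the separate, relaxed molecules of the two sides; electronic energies in the gas phase are used throughout. The reaction energy of this step is -37.2 kcal/mol at B3LYP-D3(BJ)/def2-SVP, -42.6 kcal/mol at ωB97M-V/def2-TZVP; the shift is -5.4 kcal/mol. Over 74 counted steps of this class, the median shift is -4.7 kcal/mol, with eight of ten between -6.1 kcal/mol and -3.9 kcal/mol; this step is among those counted and lies inside that span. On a further step of the class, take 4.7 kcal/mol off its reaction energy at B3LYP-D3(BJ)/def2-SVP to estimate the one at ωB97M-V/def2-TZVP, allowing 1.4 kcal/mol, as far as that span reaches from the median; the margin tells how well the one level can stand in for the other in this class, not how accurate either is. Applied to this step, the rule turns -37.2 kcal/mol into -41.9 kcal/mol (less 4.7 kcal/mol); the value computed at ωB97M-V/def2-TZVP is -42.6 kcal/mol; the two values lie 0.7 kcal/mol apart, inside the margin.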